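Notes on this step, bonds to start with, read off `COC/[CH:7]=[N+:1]1\CCC(=O)[N-:8]1.N#CC[N:3]=[CH2:5]>>COC[C@H:7]1[N:1]2CCC(=O)[N:8]2[N:3](CC#N)[CH2:5]1`: C7-C5 forms and N8-N3 forms, and the drawing shows nothing breaking outright. C7-N1 drops to a single bond, and C5-N3 drops to a single bond as well. So the atoms to track are C7, N1 and N8 on one partner and C5 and N3 on the other.

In `COC/[CH:7]=[N+:1]1\CCC(=O)[N-:8]1` the positive charge is drawn on N1 and the negative charge on N8, both in a five-membered ring that also holds a carbonyl group next to N8, with a methoxymethyl group on C7. In `[CH2:5]=[N:3]CC#N` C5 is a methylene end and N3 carries the cyanomethyl group. In `COC[C@@H:7]1[CH2:5][N:3](CC#N)[N:8]2C(=O)CC[N:1]12` both formal charges are gone, and C7, N1, N8, N3 and C5 make a second five-membered ring that shares N1-N8 with the original one.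

The step drawn here, read from left to right, is a 1,3-dipolar cycloaddition of an azomethine imine to an imine. This way round is one of two ways in which these two partners could add; calculation alone does not settle which way such partners take in an experiment. The saddle point is exo, its reacting atoms forming a ring of five.

What is open: how high is that saddle point? Does the number stay put when the method changes and the structures do not? And where does the step end?

Convention for these notes: energies are given in electronic energy at ωB97M-V/def2-TZVP//B3LYP-D3(BJ)/def2-SVP in the gas phase and a barrier is counted from the separated molecules, unless something else is named. In the calculation this saddle point carries a 9.4 kcal/mol barrier in electronic energy above the separated molecules at ωB97M-V/def2-TZVP//B3LYP-D3(BJ)/def2-SVP in the gas phase.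

Now the same structures under other levels. Keeping the structures of the saddle point and of the minima on both sides as B3LYP-D3(BJ)/def2-SVP gave them, the barrier in electronic energy above the separated molecules in the gas phase is 3.9 kcal/mol at B3LYP-D3(BJ)/def2-SVP, 4.2 kcal/mol at B3LYP-D3(BJ)/6-31G(d), 8.0 kcal/mol at M06-2X/6-311+G(d,p) and 9.4 kcal/mol at ωB97M-V/def2-TZVP. One saddle point, four numbers: in these notes each keeps its level beside it.

How far does each move from the level that made the geometries? With B3LYP-D3(BJ)/def2-SVP as the reference, B3LYP-D3(BJ)/6-31G(d)//B3LYP-D3(BJ)/def2-SVP moves the barrier, counted from the separated molecules, by no more than 0.3 kcal/mol, in electronic energy in the gas phase: the two values count as about the same. For the other comparison, with B3LYP-D3(BJ)/def2-SVP as the reference, M06-2X/6-311+G(d,p)//B3LYP-D3(BJ)/def2-SVP gives a barrier, counted from the separated molecules, that is 4.1 kcal/mol higher, in electronic energy in the gas phase.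

Where does the step lead, then? The step has a reaction energy that comes to -8.1 kcal/mol in electronic energy between the minima at the two ends of the path at ωB97M-V/def2-TZVP//B3LYP-D3(BJ)/def2-SVP in the gas phase. The same path shows a reaction energy that comes to -4.8 kcal/mol in electronic energy between the minima at the two ends of the path at B3LYP-D3(BJ)/def2-SVP in the gas phase.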